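`FC(F)(F)[C:4]#[N+:6][S-:1].C[C:9](C)=[CH:2]CC#N>>C[C:9]1(C)[S:1][N:6]=[C:4](C(F)(F)F)[C@@H:2]1CC#N`

`[CH:4]#[N+:6][S-:1].C[C:9](C)=[CH:2]CC#N>>C[C:9]1(C)[S:1][N:6]=[CH:4][C@H:2]1CC#N`

One class holds both reactions shown: taken from left to right as drawn, either one is a 1,3-dipolar cycloaddition of a nitrile sulfide to an alkene.

Both left-hand sides hold the same alkene, in which C2 and C9 are joined by a double bond; C9 carries two methyl groups, and C2 carries a hydrogen atom and a methylene group that ends in a cyano group. Beside the alkene stands a nitrile sulfide, the chain C4-N6-S1, with a triple bond between C4 and N6, a formal positive charge on N6 and a formal negative charge on S1. Each right-hand side is one molecule with a five-membered ring of S1, N6, C4, C2 and C9, and with no formal charges. Two bonds are new on the right-hand side: C4-C2 and S1-C9 close the ring. Two bonds of the left-hand side change without being lost: C2-C9 drops to a single bond, and C4-N6 is drawn as a double bond where a triple bond stood. The one changed group is the substituent on C4: the trifluoromethyl member has a trifluoromethyl group there, attached through its carbon, and the hydrogen member has a hydrogen atom. On each side of both reactions this group stands directly on C4, an atom whose bonds change.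

A reaction energy is, for both members, the difference between the separate, relaxed molecules of the two sides, left-hand side subtracted from right-hand side; reactants and products keep the structures optimised at B3LYP-D3(BJ)/def2-SVP, at whichever level their energy is computed; two reaction energies within 1.0 kcal/mol of each other are too close to call; otherwise the more negative one is named as the lower; the reaction energies compared are electronic ones, for the gas phase. The reaction energies at B3LYP-D3(BJ)/def2-SVP are -53.5 kcal/mol (the trifluoromethyl member) and -45.3 kcal/mol (the hydrogen member), so that the trifluoromethyl member lies 8.2 kcal/mol lower. For the reaction energy at ωB97M-V/def2-TZVP the calculation returns -61.5 kcal/mol for the trifluoromethyl member and -51.8 kcal/mol for the hydrogen member; the trifluoromethyl member's reaction energy is the lower of the two, by 9.7 kcal/mol. The hydrogen member's reaction energy less the trifluoromethyl member's equals the energy of an exchange on paper, in which the hydrogen member's reaction runs forwards and the trifluoromethyl member's backwards. Between B3LYP-D3(BJ)/def2-SVP and ωB97M-V/def2-TZVP the shifts in reaction energy are -8.0 kcal/mol for the trifluoromethyl member, -6.5 kcal/mol for the hydrogen member; that takes the difference from +8.2 kcal/mol to +9.7 kcal/mol: a change of 1.5 kcal/mol. From 621 reactions of this class 1,131 pairs were formed and counted: a reaction energy shifts by 7.4 kcal/mol in the median, a difference by 0.5 kcal/mol (sizes only); eight in ten differences change by 1.1 kcal/mol at most; 879 pairs can be ranked at B3LYP-D3(BJ)/def2-SVP, and at ωB97M-V/def2-TZVP the ranking is unchanged in 798, reversed in none and lost, as too close, in 81; this pair was itself counted. For one more pair from the class, take the difference as it stands at B3LYP-D3(BJ)/def2-SVP and use that value at ωB97M-V/def2-TZVP: eight pairs out of ten stay within 1.1 kcal/mol; the lower member stays the lower in 798 of 879 pairs that can be ranked; one reaction energy alone shifts by 7.4 kcal/mol in the median, at least double the 0.5 kcal/mol of a difference; what is measured is the change of level, not the error of either level. This pair's own difference changes by 1.5 kcal/mol between the two settings, outside the rule's 1.1 kcal/mol; and the trifluoromethyl member keeps the lower reaction energy from B3LYP-D3(BJ)/def2-SVP to ωB97M-V/def2-TZVP.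

How often such an estimate holds was counted on some computed cases of the class; for further cases it may hold less often.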